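Read from the sulfonyl end, `FC(F)(F)[c:6]1[c:7](-[c:3]2[c:5](cc(F)c[cH:4]2)[O:1]C)[n:2]c(nc1)Nc1cccc(c1)CS(=O)(C)=O`, compound P, carries a methylsulfonylmethyl group on a benzene ring, and an amino bridge at the meta position leads to a pyrimidine whose C7 holds a second benzene ring through the bond C3-C7. Fluorine on that outer ring stands opposite C3. Read from its methoxy end, `c1[c:15](-[c:9]2[c:8](-[c:14]3[c:13](ccc[cH:10]3)OC)[n:11]c[nH]2)ccc(c1O)OC`, compound Q, starts at a benzene ring with methoxy and hydroxy groups on neighbouring carbons; C15 of that ring is joined to C9 of an imidazole, and the adjacent ring atom C8 holds a methoxy-bearing benzene ring through the bond C8-C14. Each shows the passage of two linked aromatic rings through one plane. At the moving part both molecules pair a heteroaromatic ring with a benzene ring, and in each the benzene ring has a methoxy group on one flanking carbon and a hydrogen on the other, while the heteroaromatic ring offers a bare ring nitrogen on one side. The heteroaromatic rings part company on their other side, where the pyrimidine and the imidazole carry different groups. The molecules differ in more than the groups next to the axis. The sulfonyl arm and the amino bridge belong to compound P alone, the hydroxy group to compound Q alone. The origin of both geometries and energies is a neural network potential, OrbMol v2. Start and end forms of each molecule are drawn alike, and the turn carries one into the other. Around C3-C7 of compound P, C6 bears a trifluoromethyl group, N2 is bare, C5 bears a methoxy group and C4 bears a hydrogen. At the saddle point C5 of compound P faces N2 and C4 faces C6. The twist about C3-C7 of compound P is about 70° in the form it leaves, 2° in the transition structure and about 75° in the form it reaches. Where C5 of compound P passes N2, the nearest approach is O1···N2 at 2.53 Å. The zero is the starting minimum, in gas-phase electronic energy. This passage takes a climb of 11.9 kcal/mol to the saddle point for compound P. A single starting conformer stands behind each barrier. End minus start of compound P is 0.0 kcal/mol, too little to call one the lower. In the imidazole, the nitrogen bearing hydrogen is bonded to C9, and N11 is bonded to C8. Of the four atoms beside the axis of compound Q, N11 is bare, C9 bears an aryl ring, C10 bears a hydrogen and C13 bears a methoxy group. Going through the plane brings C9 of compound Q past C10 and N11 past C13. The group joined through C15-C9 of compound Q turns as well. The twist about C8-C14 of compound Q reads 1° in the transition structure, against about 60° in the form it leaves and about 60° in the form it reaches. At the transition state, where C9 of compound Q meets C10, C15···H10 is down to 2.33 Å. The corresponding passage takes a barrier of 6.3 kcal/mol for compound Q. End minus start of compound Q comes to 0.3 kcal/mol, and the two count as level. The potential imitates ωB97M-V/def2-TZVPD. The same procedure supplies both profiles, each running from one form through the saddle point to its counterpart. Each molecule has one computed transition state here, and more may exist. Set side by side, the climbs can now be compared directly. Compound Q passes over a barrier 5.6 kcal/mol lower than that of compound P.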